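Four bonds have to change in `CO[C:8]1=[N:6][C@@H:3]([N+](=O)[O-])[CH2:1]1>>CO[C:8](/[N:6]=[CH:3]\[N+](=O)[O-])=[CH2:1]`, and all four lie among the ring atoms C1, C3, N6 and C8. C1-C3 breaks. C1-C8 rises to a double bond, N6-C3 rises to a double bond, and C8-N6 drops to a single bond. No bond is made between atoms that stand apart in the reactant.

The reactant `CO[C:8]1=[N:6][C@@H:3]([N+](=O)[O-])[CH2:1]1` is a four-membered ring with one nitrogen in it. C8 carries the methoxy group and is double-bonded to N6. N6 is joined by a single bond to C3, which carries the nitro group and one hydrogen and is a stereocentre. C1 is a methylene carbon bonded to both C3 and C8. The bond that breaks, C1-C3, shares no atom with the C8-N6 double bond: it is the ring bond opposite.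

Cutting C1-C3 leaves the four ring atoms as an open chain in the order C1, C8, N6, C3, with C1 and C3 at its ends. The one double bond of the reactant stands at the centre of that chain, and the product has a double bond at each end. The product `[CH2:1]=[C:8](/[N:6]=[CH:3]\[N+](=O)[O-])OC` reads accordingly. C1 is a methylene end double-bonded to C8, C8 keeps the methoxy group, N6 links C8 to C3, and C3 keeps the nitro group and its hydrogen. The stereocentre at C3 is gone, and the product is drawn with C8 and the nitro group cis across the N6-C3 double bond. Reactant and product are isomers. How high is the saddle point that separates the ring from the chain?

Energies are electronic, at B3LYP-D3(BJ)/def2-SVP; the barrier is counted from the minimum at the reactant end of the path; each number in a solvent rests on single points at the gas-phase geometries and is set against the gas phase; 0.5 kcal/mol or less counts as about the same. The calculation gives the opening of the ring a barrier of 36.1 kcal/mol in the gas phase. In acetonitrile the conductor-like model raises the barrier by 1.7 kcal/mol and SMD raises it by 2.2 kcal/mol. In toluene the conductor-like model raises the barrier by 0.9 kcal/mol and SMD raises it by 1.1 kcal/mol. Acetonitrile leaves the barrier 0.8 kcal/mol above where toluene leaves it, both in the conductor-like model. By charge is meant the IAO charge. The labelled atoms are, as drawn, the ring atoms C1, C3, N6 and C8: C1-C3 breaks, C1-C8 and N6-C3 rise to double bonds, and C8-N6 drops to a single bond. The labelled atoms bear about as much charge, whatever its sign, at the transition state as at the reactant end of the path. In every 100 steps computed alike whose labelled atoms bear about as much charge, signs aside, at the transition state, acetonitrile in the conductor-like model lowers the barrier in 48, raises it in 17 and leaves it about the same in 35: this step belongs to the 17 with the higher barrier; in SMD acetonitrile raises this step's barrier.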